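`[N-:6]=[N+:4]=[O:3].COC(OC)[C:2](C)=[CH2:9]`

We begin with the ring of five atoms in which the bonds change: O3, N4, N6, C9 and C2, taken in that order around the board. The reaction we have drawn is `[N-:6]=[N+:4]=[O:3].COC(OC)[C:2](C)=[CH2:9]>>COC(OC)[C@:2]1(C)[O:3][N:4]=[N:6][CH2:9]1`. Let us read the left side slowly. One partner is a chain of three atoms, with O3 bonded to N4 and N4 bonded to N6; the formal positive charge stands on N4 and the formal negative charge on N6. The other partner holds the alkene carbons C2 and C9. C9 is a plain methylene end, and C2 bears a methyl group and a carbon carrying two methoxy groups. On the right side we find the ring closed, with N4 and N6 joined by a double bond, and C2 bonded to O3, C9, the methyl group and the carbon with the two methoxy groups.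

The step drawn here, read from left to right, is a 1,3-dipolar cycloaddition of nitrous oxide to an alkene.

Two bonds form: O3-C2 and N6-C9. The oxygen end of the chain goes to the substituted carbon, and the nitrogen end goes to the methylene carbon. As drawn, C2-C9 drops to a single bond, and O3-N4 drops to a single bond. The methyl group and the methoxy groups have no drawn bond that changes.

We need two conventions on the board now. The level here is B3LYP-D3(BJ)/def2-SVP in the gas phase and the kind of energy electronic energy, save where another is named; a barrier is measured from the complex of the two partners. Bond orders are Wiberg bond orders in the IAO basis and charges are IAO charges.

Now we walk the path from the reactant end. The atoms to watch are O3 with C2 and N6 with C9. The point at 3% of the stretch of the path in which the bonds change has an electronic energy at B3LYP-D3(BJ)/def2-SVP in the gas phase of 15.3 kcal/mol above the complex of the two partners, with 2.47 Å for O3-C2 (bond order 0.05), 2.43 Å for N6-C9 (0.06).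

Where does the transition state lie? The two forming bonds have made 39% of their change in bond order at the transition state, on average: by that measure (under 40% early, over 60% late) it is early; where it lies on the way, in per cent of the stretch, is another measure. The path has a single stage.

How high is the climb from the complex of the two partners? The calculation gives a barrier above the complex of the two partners, in electronic energy at B3LYP-D3(BJ)/def2-SVP in the gas phase that comes to 27.2 kcal/mol. Right beside it we write a barrier above the complex of the two partners, in electronic energy at ωB97M-V/def2-TZVP//B3LYP-D3(BJ)/def2-SVP in the gas phase that comes to 31.3 kcal/mol.

We return to O3-C2 and N6-C9 on the board. The point at 44% of the stretch of the path in which the bonds change has an electronic energy at B3LYP-D3(BJ)/def2-SVP in the gas phase of 27.2 kcal/mol above the complex of the two partners, with 2.12 Å for O3-C2 (bond order 0.30), 1.99 Å for N6-C9 (0.45). At 44% of that stretch the path is not yet at its end: the energy there lies 30.9 kcal/mol above the minimum at the product end of the path. The calculation has a -3.7 kcal/mol reaction energy between the minima at the two ends of the path, in electronic energy at B3LYP-D3(BJ)/def2-SVP in the gas phase.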